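`C[Se:8]c1cccc(Cl)c1.C1CC1[C:3](=[O:4])[O:6][OH:5]`

Se8 carries a methyl group and a phenyl ring with a chlorine atom meta to the selenium. In the other partner, O5 carries H5 and is bonded to O6. O6 sits on C3, which also holds the carbonyl oxygen O4 and a cyclopropyl group. The step as drawn is `C[Se:8]c1cccc(Cl)c1.C1CC1[C:3](=[O:4])[O:6][OH:5]>>C[Se@:8](c1cccc(Cl)c1)=[O:5].C1CC1[C:3]([OH:4])=[O:6]`. As drawn, from left to right, this step is an oxidation of a selenide to the selenoxide by a peracid.

Which bonds change? Se8-O5 forms and H5-O4 forms, while O5-H5 and O5-O6 break. In the drawn structures, C3-O4 drops to a single bond and O6-C3 rises to a double bond.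

How high is the barrier on this path, and what energy separates its two ends? The saddle point and the minima on both sides were optimised at B3LYP-D3(BJ)/def2-SVP in the gas phase, and every other level that comes up is a single point on those geometries. Energies are given in electronic energy at B3LYP-D3(BJ)/def2-SVP in the gas phase and a barrier is counted from the complex of the two partners, unless something else is named. For this step the calculation gives a 14.6 kcal/mol barrier at B3LYP-D3(BJ)/def2-SVP in the gas phase, in electronic energy, above the complex of the two partners. The path also carries a -32.6 kcal/mol reaction energy at B3LYP-D3(BJ)/def2-SVP in the gas phase, in electronic energy, between the minima at the two ends of the path.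

The open question is how far these numbers differ from level to level. What does B3LYP/6-31G(d) give on those geometries? The step has a 7.3 kcal/mol barrier at B3LYP/6-31G(d)//B3LYP-D3(BJ)/def2-SVP in the gas phase, in electronic energy, above the complex of the two partners. For the two ends it has a -32.2 kcal/mol reaction energy at B3LYP/6-31G(d)//B3LYP-D3(BJ)/def2-SVP in the gas phase, in electronic energy, between the minima at the two ends of the path. Set against B3LYP-D3(BJ)/def2-SVP, B3LYP/6-31G(d)//B3LYP-D3(BJ)/def2-SVP lowers the barrier, counted from the complex of the two partners, by 7.3 kcal/mol; both barriers are in electronic energy in the gas phase.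

Does another functional on the same basis set, PBE0-D3(BJ)/def2-SVP, give a different barrier? On the same geometries the step comes to a 17.2 kcal/mol barrier at PBE0-D3(BJ)/def2-SVP//B3LYP-D3(BJ)/def2-SVP in the gas phase, in electronic energy, above the complex of the two partners. The two ends of the path are separated by a -33.0 kcal/mol reaction energy at PBE0-D3(BJ)/def2-SVP//B3LYP-D3(BJ)/def2-SVP in the gas phase, in electronic energy, between the minima at the two ends of the path. Set against B3LYP-D3(BJ)/def2-SVP, PBE0-D3(BJ)/def2-SVP//B3LYP-D3(BJ)/def2-SVP raises the barrier, counted from the complex of the two partners, by 2.6 kcal/mol; both barriers are in electronic energy in the gas phase.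

Now a pair of levels in which only the basis set differs, starting from ωB97X-D/def2-SVP. On the same geometries the step returns a 23.6 kcal/mol barrier at ωB97X-D/def2-SVP//B3LYP-D3(BJ)/def2-SVP in the gas phase, in electronic energy, above the complex of the two partners, along with a -32.1 kcal/mol reaction energy at ωB97X-D/def2-SVP//B3LYP-D3(BJ)/def2-SVP in the gas phase, in electronic energy, between the minima at the two ends of the path. Set against B3LYP-D3(BJ)/def2-SVP, ωB97X-D/def2-SVP//B3LYP-D3(BJ)/def2-SVP raises the barrier, counted from the complex of the two partners, by 9.0 kcal/mol; both barriers are in electronic energy in the gas phase.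

And its partner, ωB97X-D/def2-TZVP? The calculation arrives at a 21.8 kcal/mol barrier at ωB97X-D/def2-TZVP//B3LYP-D3(BJ)/def2-SVP in the gas phase, in electronic energy, above the complex of the two partners. Its figure for the ends of the path is a -37.5 kcal/mol reaction energy at ωB97X-D/def2-TZVP//B3LYP-D3(BJ)/def2-SVP in the gas phase, in electronic energy, between the minima at the two ends of the path. Set against B3LYP-D3(BJ)/def2-SVP, ωB97X-D/def2-TZVP//B3LYP-D3(BJ)/def2-SVP raises the barrier, counted from the complex of the two partners, by 7.2 kcal/mol; both barriers are in electronic energy in the gas phase.

One level remains, ωB97M-V/def2-TZVP, which uses that same basis set. What does it give for this saddle point? Computed on those geometries, the step has a 22.7 kcal/mol barrier at ωB97M-V/def2-TZVP//B3LYP-D3(BJ)/def2-SVP in the gas phase, in electronic energy, above the complex of the two partners. The path between its ends comes out with a -35.3 kcal/mol reaction energy at ωB97M-V/def2-TZVP//B3LYP-D3(BJ)/def2-SVP in the gas phase, in electronic energy, between the minima at the two ends of the path. Set against B3LYP-D3(BJ)/def2-SVP, ωB97M-V/def2-TZVP//B3LYP-D3(BJ)/def2-SVP raises the barrier, counted from the complex of the two partners, by 8.1 kcal/mol; both barriers are in electronic energy in the gas phase.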